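I start with what is drawn. The azide is `CC[N:5]=[N+:8]=[N-:9]`: an ethyl group sits on N5, N8 stands in the middle, and N9 is the terminal nitrogen, with no group on it. The alkyne is `C1COC(C[C:7]#[CH:1])O1`: C1 carries a hydrogen, and C7 carries a methylene that leads to a five-membered ring with two oxygens. I call that whole group the arm. Each end of the azide can meet either end of the triple bond. That gives me a fork.

One branch is `CC[N:5]=[N+:8]=[N-:9].C1COC(C[C:7]#[CH:1])O1>>CC[n:5]1[n:8][n:9][cH:1][c:7]1CC1OCCO1`. In it, N5-C7 and N9-C1 are the new bonds. This is the substituted carbon at substituted nitrogen path. In `CC[n:5]1[n:8][n:9][cH:1][c:7]1CC1OCCO1` the ethyl group on N5 and the arm on C7 stand on neighbouring ring atoms. The other branch is `CC[N:5]=[N+:8]=[N-:9].C1COC(C[C:7]#[CH:1])O1>>CC[n:5]1[n:8][n:9][c:7](CC2OCCO2)[cH:1]1`. There, N5-C1 and N9-C7 are the new bonds. This is the substituted carbon at terminal nitrogen path. In `CC[n:5]1[cH:1][c:7](CC2OCCO2)[n:9][n:8]1` the atom C1, with its hydrogen, stands between N5 and C7.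

What should the structures alone say? The forecaster reasoned that neither partner would strongly polarise the reacting atoms. The forecaster judged that repulsion between the groups in the two transition states would decide the choice. On the substituted carbon at substituted nitrogen path the ethyl group and the arm would come side by side, and that should add to the barrier. On the substituted carbon at terminal nitrogen path the two groups would end up across the ring, and N9 would meet the more electrophilic C7; here the forecaster mistook N9 for the more nucleophilic end, which in an azide is the substituted nitrogen, N5. The forecaster expected that the two barriers would be close and that the substituted carbon at terminal nitrogen path would have the lower one.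

Energies are given in electronic energy at ωB97M-V/def2-TZVP//B3LYP-D3(BJ)/def2-SVP in the gas phase, unless something else is named, and a barrier is counted from the separated molecules. On the direction of the gap, the blind forecast that the substituted carbon at terminal nitrogen path would have the lower barrier does not hold: the barrier in electronic energy above the separated molecules at ωB97M-V/def2-TZVP//B3LYP-D3(BJ)/def2-SVP in the gas phase on the substituted carbon at terminal nitrogen path, 20.0 kcal/mol, is higher than that on the substituted carbon at substituted nitrogen path, 18.5 kcal/mol. The blind forecast of 1.0 kcal/mol for the gap by which the substituted carbon at terminal nitrogen path would lie below the other, both barriers taken in electronic energy above the separated molecules at ωB97M-V/def2-TZVP//B3LYP-D3(BJ)/def2-SVP in the gas phase, came out 2.5 kcal/mol too large.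

Now I walk each path to its transition state. On both, the reacting atoms form a ring of five atoms. By bond order is meant the Wiberg bond order in the IAO basis, at B3LYP-D3(BJ)/def2-SVP. I take the substituted carbon at substituted nitrogen path and look at its two new bonds. N5-C7 has made 20% of its change in bond order at the transition state of the substituted carbon at substituted nitrogen path, and N9-C1 has made 23% of its change in bond order. I turn to the substituted carbon at terminal nitrogen path. N5-C1 has made 22% of its change in bond order at the transition state of the substituted carbon at terminal nitrogen path, and N9-C7 has made 21% of its change in bond order. At the transition state of the substituted carbon at terminal nitrogen path, N5-C1 and N9-C7 are about equally far along. For the balance between the two new bonds, I note a synchronicity of 0.92 at the transition state of the substituted carbon at substituted nitrogen path and a synchronicity of 0.97 at the transition state of the substituted carbon at terminal nitrogen path.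

Back to the barriers for the verdict. The barrier in electronic energy above the separated molecules at ωB97M-V/def2-TZVP//B3LYP-D3(BJ)/def2-SVP in the gas phase of the substituted carbon at substituted nitrogen path lies 1.5 kcal/mol below that of the substituted carbon at terminal nitrogen path. The substituted carbon at substituted nitrogen path is favoured over the substituted carbon at terminal nitrogen path, of the paths computed.

What sets the two transition states apart? I ask about their place on the path: the transition state is early in both paths. Next I ask how far the new bonds have come. The mean share of their change in bond order that the two forming bonds have made at the transition state of the substituted carbon at terminal nitrogen path, 21%, and that at the transition state of the substituted carbon at substituted nitrogen path, 21%, are about the same.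

Now the products. The reaction energy in electronic energy between the separate, relaxed molecules of the two sides at ωB97M-V/def2-TZVP//B3LYP-D3(BJ)/def2-SVP in the gas phase on the substituted carbon at substituted nitrogen path, -78.3 kcal/mol, is lower than that on the substituted carbon at terminal nitrogen path, -76.7 kcal/mol.

I close with a second pair of barriers: the barrier in electronic energy above the separated molecules at B3LYP-D3(BJ)/def2-SVP in the gas phase on the substituted carbon at terminal nitrogen path, 14.7 kcal/mol, is higher than that on the substituted carbon at substituted nitrogen path, 11.5 kcal/mol.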